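In `CN1[CH2:7][CH:3]=[C:9](c2ncco2)[CH2:5]1>>Cn1[cH:7][cH:3][c:9](-c2ncco2)[cH:5]1.[H][H]`, H7-C7 breaks and C5-H5 breaks, and H7-H5 forms. As drawn, from left to right, this step is a loss of dihydrogen from a five-membered ring (a 1,4-elimination across the ring). The reactant `CN1[CH2:7][CH:3]=[C:9](c2ncco2)[CH2:5]1` is built on a five-membered ring of one nitrogen and four carbons: taken round the ring, these are the nitrogen, C7, C3, C9 and C5. The ring nitrogen carries a methyl group and is bonded to both C7 and C5. C7 and C5 are methylene carbons with two hydrogens each; H7 is one of the pair on C7, and H5 is one of the pair on C5. C3-C9 is the one double bond of the ring. C3 bears one hydrogen. C9 bears no hydrogen, and its substituent is an oxazole ring, attached through the carbon that stands between the oxygen and the nitrogen of that ring. The two departing hydrogens therefore sit on the two ring carbons bonded to the nitrogen, and they depart as one molecule, `[H][H]`, in which H7 and H5 are bonded to each other. Within the ring, the drawn bonds change as well: C7-C3 rises to a double bond, C9-C5 rises to a double bond, and C3-C9 drops to a single bond. What is new in `Cn1[cH:7][cH:3][c:9](-c2ncco2)[cH:5]1` is a pyrrole ring made of the same five atoms, in which C7, C3 and C5 each bear one hydrogen and C9 bears the oxazole ring. Neither the methyl group nor any bond of the oxazole ring stands among the bonds that change. Counted from the reactant at its lowest located minimum; in this class one molecule passes through the saddle point; all at B3LYP-D3(BJ)/def2-SVP, geometries and harmonic frequencies too, as an ideal gas at 298.15 K and 1 atm. A Gibbs free energy of activation adds to the electronic barrier the changes in zero-point energy, thermal enthalpy and, times minus the temperature, entropy. The barrier goes from 45.7 kcal/mol in electronic energy to 41.7 kcal/mol in free energy: by -4.0 kcal/mol. Over 159 counted reactions of the class: a median of -4.1 kcal/mol, -4.8 kcal/mol to -3.7 kcal/mol for four in five; here it lies inside that range. For a further reaction of the class: its electronic barrier less 4.1 kcal/mol, margin 0.7 kcal/mol: enough in at least four of five counted reactions. For this reaction the median correction gives 41.6 kcal/mol, the computed barrier 41.7 kcal/mol: a gap of 0.1 kcal/mol, inside the margin.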